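Bonds to make and break in `CC[C:2](/[CH:6]=[C:3](/C)[O:7][C:8](C)=O)=[N:5]\C>>CC/[C:2](=[CH:6]/[C:3](C)=[O:7])[N:5](C)[C:8](C)=O`: N5-C8 forms and O7-C8 breaks. That is the drawn count, one bond made and one lost, and both sit on the same atom. C8 is the carbonyl carbon of the acetyl group, and it changes partner: on the left it is attached to O7, on the right to N5. The rest of the acetyl group stays intact, its methyl group and its carbonyl oxygen untouched.

Next, the atoms in between. In `CC[C:2](/[CH:6]=[C:3](/C)[O:7][C:8](C)=O)=[N:5]\C` the chain reads N5, C2, C6, C3, O7, with C8 at the end of it, and the double bonds lie at N5-C2 and C6-C3. N5 carries a methyl group, C2 an ethyl group, C3 a methyl group, and C6 holds the one hydrogen among the labelled atoms. These bonds have to change as well. C2-C6 rises to a double bond and N5-C2 drops to a single bond. C3-O7 rises to a double bond and C6-C3 drops to a single bond. The chain has two double bonds on each side of the arrow, but each one has a new address.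

Now the other end, `CC/[C:2](=[CH:6]/[C:3](C)=[O:7])[N:5](C)[C:8](C)=O`. N5 is bonded to three carbons, namely its methyl carbon, C2 and C8, so it has become an amide nitrogen. C2 is now an alkene carbon bearing N5 and the ethyl group. C3 keeps its methyl group and has become a ketone carbon, with O7 as its carbonyl oxygen. Both structures hold the same atoms, so the step is an isomerisation: the acetyl group passes from O7 to N5 within one molecule.

How high is the saddle point between these two structures?

Energies are electronic, at B3LYP-D3(BJ)/def2-SVP; the barrier is counted from the minimum at the reactant end of the path; each number in a solvent rests on single points at the gas-phase geometries and is set against the gas phase; 0.5 kcal/mol or less counts as about the same. The calculation gives a barrier of 5.6 kcal/mol in the gas phase for this acetyl transfer. Acetonitrile lowers the barrier by 2.5 kcal/mol in the conductor-like model and lowers it by 2.5 kcal/mol in SMD. Toluene lowers the barrier by 1.3 kcal/mol in the conductor-like model and lowers it by 1.4 kcal/mol in SMD. In the conductor-like model the barrier comes out 1.2 kcal/mol lower in acetonitrile than in toluene. Charges are IAO charges. The labelled atoms as drawn are the imine nitrogen N5, the three chain carbons C2, C6 and C3, the ester oxygen O7 and the acetyl carbonyl carbon C8; at them N5-C8 forms, O7-C8 breaks, C2-C6 and C3-O7 rise to double bonds, and N5-C2 and C6-C3 drop to single bonds. Signs aside, the labelled atoms bear about as much charge at the transition state as at the reactant end of the path. Take 100 steps computed alike whose labelled atoms bear about as much charge, signs aside, at the transition state: acetonitrile in the conductor-like model lowers the barrier in 54 of them, leaves it about the same in 33 and raises it in 13; this step is among the 54 with the lower barrier; in SMD acetonitrile lowers this step's barrier.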